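`C1CC1[N+:2](=[CH2:4])[O-:5].C[C:9](C(F)(F)F)=[CH2:1]`

Start with the drawn structures. Both reactions begin from one dipole, `C1CC1[N+:2](=[CH2:4])[O-:5]`, with a cyclopropyl ring on N2, a methylene end at C4 and a formally negative O5 beside the formally positive N2. The alkene partner has a methylene end at C1, and its other carbon, C9, carries a methyl group and one group besides. That group is trifluoromethyl in `C[C:9](C(F)(F)F)=[CH2:1]` and methoxy in `CO[C:9](C)=[CH2:1]`. Everything else is alike, and the varied group stands directly on an atom that gains a bond.

Which bonds must form? The trifluoromethyl member runs as `C1CC1[N+:2](=[CH2:4])[O-:5].C[C:9](C(F)(F)F)=[CH2:1]>>C[C@:9]1(C(F)(F)F)[O:5][N:2](C2CC2)[CH2:4][CH2:1]1`, the methoxy member as `C1CC1[N+:2](=[CH2:4])[O-:5].CO[C:9](C)=[CH2:1]>>CO[C@:9]1(C)[O:5][N:2](C2CC2)[CH2:4][CH2:1]1`. In both, C4-C1 forms and O5-C9 forms. The product holds a five-membered ring of O5, N2, C4, C1 and C9, and C9 keeps the methyl group and the varied group.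

What should the change do to the barrier? The forecaster reasoned that methoxy would be a strong donor raising the alkene's occupied orbital. It reasoned that this member would run with electrons passing from alkene to nitrone, and that the nitrone would be only a moderate acceptor. The forecaster assumed that trifluoromethyl would lower the alkene's empty orbital, and that the nitrone would donate into it. The forecaster judged this second match to be the better one. The forecaster concluded that the trifluoromethyl member should have the lower barrier, and it guessed a definite size for the gap.

Unless something else is named, barriers are counted from the separated molecules and given in electronic energy, in the gas phase, at ωB97M-V/def2-TZVP//B3LYP-D3(BJ)/def2-SVP. The members are compared by their endo transition states, and the exo ones are left out. Endo and exo go by the alkene's methyl group here, and not by its trifluoromethyl or ether group. The blind forecast that the trifluoromethyl member would have the lower barrier holds: the barrier in electronic energy above the separated molecules at ωB97M-V/def2-TZVP//B3LYP-D3(BJ)/def2-SVP in the gas phase for the methoxy member, 18.0 kcal/mol, is higher than that for the trifluoromethyl member, 13.9 kcal/mol. The blind forecast of 2.0 kcal/mol for the gap by which the trifluoromethyl member would lie below the other, both barriers taken in electronic energy above the separated molecules at ωB97M-V/def2-TZVP//B3LYP-D3(BJ)/def2-SVP in the gas phase, came out 2.1 kcal/mol too small. Stated as one difference, the barrier in electronic energy above the separated molecules at ωB97M-V/def2-TZVP//B3LYP-D3(BJ)/def2-SVP in the gas phase of the trifluoromethyl member lies 4.1 kcal/mol below that of the methoxy member.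

What do the two transition states look like? The varied group stands on C9. The next bond to ask about is O5-C9, which joins the nitrone oxygen to that carbon. O5-C9 at the transition state of the methoxy member, 2.27 Å, is longer than that bond at the transition state of the trifluoromethyl member, 2.16 Å. By bond order is meant the Wiberg bond order in the IAO basis, at B3LYP-D3(BJ)/def2-SVP. In those terms, the share of its change in bond order that O5-C9 has made at the transition state of the trifluoromethyl member, 32%, is larger than that at the transition state of the methoxy member, 25%.

What of the other new bond, C4-C1, between the two methylene ends? The two members are about the same in the C4-C1 distance and the share of its change in bond order that C4-C1 has made, all at the transition state. For the place of each saddle point along the path, the transition state is early in both members.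

Where does the step end? The reaction energy in electronic energy between the separate, relaxed molecules of the two sides at ωB97M-V/def2-TZVP//B3LYP-D3(BJ)/def2-SVP in the gas phase for the methoxy member, -38.5 kcal/mol, and that for the trifluoromethyl member, -37.5 kcal/mol, are about the same. The barriers also have a second reckoning, in which the barrier in electronic energy above the separated molecules at B3LYP-D3(BJ)/def2-SVP in the gas phase for the methoxy member, 12.7 kcal/mol, is higher than that for the trifluoromethyl member, 8.7 kcal/mol.

Does the barrier go along with the O5-C9 distance at the transition state here? In this pair the lower barrier in electronic energy above the separated molecules at ωB97M-V/def2-TZVP//B3LYP-D3(BJ)/def2-SVP in the gas phase goes with the shorter O5-C9 distance at the transition state.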